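At the reactant end of the path, before any bond has started to change, the molecule is an open chain attached to a furan ring, and its labelled atoms appear in the reaction as drawn: `c1cc([C:5]#[N+:7][N-:3][CH:1]=[CH2:2])co1>>c1cc([C:5]2=[N:7][N:3]=[CH:1][CH2:2]2)co1`. As drawn, from left to right, this step is a 1,5-electrocyclisation of an N-vinyl nitrile imine. The reactant, `[CH2:2]=[CH:1][N-:3][N+:7]#[C:5]c1ccoc1`, is neutral overall and carries two formal charges, a positive one on N7 and a negative one on N3. Read from the furan ring outward, the chain runs C5, N7, N3, C1, C2. C5 is bonded to a ring carbon of the furan that stands one atom removed from the ring oxygen, and a triple bond joins C5 to N7. A single bond joins N7 to N3. N3 bears the vinyl group, whose inner carbon C1 carries one hydrogen and whose outer carbon C2 carries two, with a double bond between C1 and C2. C5 carries no hydrogen, and the furan ring is its one substituent. The product, `[CH:1]1=[N:3][N:7]=[C:5](c2ccoc2)[CH2:2]1`, is a five-membered ring with the furan ring as its sole substituent and with no formal charges. The two ends of the chain, C5 and C2, are bonded there: C5-C2 forms, and it is the one new bond of the step. N3-C1 rises to a double bond. C1-C2 drops to a single bond. C5-N7, triple in the reactant, is a double bond in the product. N3-N7 is drawn as a single bond on both sides, so the ring of the product holds the double bonds C5-N7 and N3-C1 on either side of it. No hydrogen moves: C1 still carries its one hydrogen, and C2, now bonded to both C1 and C5, is a methylene group of the ring with its two hydrogens. The furan ring is drawn alike on both sides of the reaction and stays attached to C5. Energies are electronic, at B3LYP-D3(BJ)/def2-SVP in the gas phase, counted from the minimum at the reactant end of the path; how far a bond has come means the share made of its change in Wiberg bond order between the path's two ends. 16.6 kcal/mol up to the saddle point, -38.4 kcal/mol from end to end of the path. The saddle point in numbers: C5-C2 2.38 Å (bond order 0.33). 26%: so far the forming bond has come at the saddle point; over 104 steps of the class, computed alike, the median is 26%, and the middle eight tenths run from 25% to 28%: this step lies at that median. Halved at the median of their reaction energies, -39.9 kcal/mol, these steps show a median of 26% at the saddle points of the more downhill half and of 27% in the other half: within a point of each other: in this class the two halves do not part; this step is of the less downhill half. Its class beside two others computed alike, in the order of their median reaction energies; each gives that median and the median of how far the bonds have come at the saddle points: this step's own class, 104 steps: -39.9 kcal/mol, 26%; 32 steps of the kind a cycloreversion of a primary ozonide to a carbonyl oxide and a carbonyl compound: -10.1 kcal/mol, 54%; 51 steps of the kind a ring opening of an aziridine to an azomethine ylide: -1.2 kcal/mol, 58%. On a next step of this step's class allow for 2 points to either side of the class's median: eight of ten or more of its steps lie within that. With the geometries unchanged, a better level, ωB97M-V/def2-TZVP, gives this step a reaction energy of -50.0 kcal/mol. ωB97M-V/def2-TZVP also gives this step a barrier of 12.6 kcal/mol, though there it is not clearly the better level. At ωB97M-V/def2-TZVP the median reaction energy for this step's class would be about -51 kcal/mol in place of -39.9 kcal/mol. At ωB97M-V/def2-TZVP the median reaction energy for the ring opening of an aziridine to an azomethine ylide would be about +7 kcal/mol in place of -1.2 kcal/mol, so over half of the steps counted for it are uphill, not downhill.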